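Notes on one step, starting at the reactant end, with every bond as drawn. One molecule is `C#CCc1cccc([N+](=O)[O-])c1`: a benzene ring carrying a nitro group and, meta to it, a methylene group that leads to a terminal triple bond. The other is `B1OCCO1`: a five-membered ring of one boron, two oxygens and two carbons, and the boron carries one hydrogen.

With labels, the whole step is `O=[N+]([O-])c1cccc(C[C:9]#[CH:7])c1.C1CO[BH:5]O1>>O=[N+]([O-])c1cccc(C/[CH:9]=[CH:7]/[B:5]2OCCO2)c1`.

As drawn, from left to right, this step is a hydroboration of an alkyne by a free monomeric borane, boron and hydrogen adding to one side over four centres.

Now the labels. The triple bond joins C7 and C9. C7 is the terminal carbon and bears one hydrogen of its own. C9 is bonded to the methylene group. B5 is the boron of the ring, bonded to both ring oxygens and to H5. On the right side of the drawing, C7 carries the boron ring, C9 carries the former H5 as well as the methylene group, and a double bond joins C7 and C9. Comparing the two sides, C7-B5 forms, C9-H5 forms and B5-H5 breaks, so two bonds form and one breaks. Nothing changes in the drawing at the nitro group or the benzene ring.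

Two conventions go down here. The setting, unless another is named: electronic energy, B3LYP-D3(BJ)/def2-SVP, the gas phase, with a barrier measured from the complex of the two partners. By bond order is meant the Wiberg bond order in the IAO basis, by charge the IAO charge.

The atoms to watch are C7, C9, B5 and H5. 1% of the way along the stretch of the path in which the bonds change, the electronic energy at B3LYP-D3(BJ)/def2-SVP in the gas phase lies 19.8 kcal/mol above the complex of the two partners; C7-B5 measures 2.32 Å (bond order 0.14), C9-H5 measures 2.35 Å (0.00), B5-H5 measures 1.20 Å (0.93).

Where does the transition state lie? The transition state is reached at 43% of the stretch of the path in which the bonds change.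

The same three bonds come up there: C7-B5, C9-H5 and B5-H5. 43% of the way along the stretch of the path in which the bonds change, the electronic energy at B3LYP-D3(BJ)/def2-SVP in the gas phase lies 39.5 kcal/mol above the complex of the two partners; C7-B5 measures 1.74 Å (bond order 0.56), C9-H5 measures 1.70 Å (0.17), B5-H5 measures 1.27 Å (0.66).

How high is the barrier at that point? In the calculation the climb comes out as a 39.5 kcal/mol barrier above the complex of the two partners, in electronic energy at B3LYP-D3(BJ)/def2-SVP in the gas phase. Beside it stands a 39.3 kcal/mol barrier above the complex of the two partners, in electronic energy at ωB97M-V/def2-TZVP//B3LYP-D3(BJ)/def2-SVP in the gas phase.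

How far have the bond changes come at the transition state? Judged by how far the bond changes have come at the transition state, 34% on average (under 40% early, over 60% late), the transition state is early; the per cent of the stretch says where it lies on the way, which is another measure.

Looking onward, the point at 43% of the stretch of the path in which the bonds change is not the path's end: its energy stands 83.9 kcal/mol above the minimum at the product end of the path. The path as a whole has a -44.4 kcal/mol reaction energy between the minima at the two ends of the path, in electronic energy at B3LYP-D3(BJ)/def2-SVP in the gas phase.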